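Of the bonds that form or break in this anion, which has come furthest by the transition state? The step as drawn is `C[C:2](=O)[O:8][N-:4][C:9](=[O:7])[C:1]1(C2CC2)CCC1>>C[C:2](=O)[O-:8].C1C[C:1](C2CC2)([N:4]=[C:9]=[O:7])C1`. As drawn, from left to right, this step is a Lossen rearrangement of an O-acyl hydroxamate anion to an isocyanate and a carboxylate ion.

Start with the reactant. The anionic nitrogen N4 has two neighbours: O8, the single-bonded oxygen of an acetyl ester group, and C9, a carbonyl carbon that also carries O7. At the other end of the molecule stands a four-membered ring, and the ring carbon joined to the carbonyl group also bears a cyclopropyl group. That ring carbon is C1, and it has four carbon neighbours.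

Comparing the two sides of the drawing, one bond forms and two break: C1-N4 forms, while C1-C9 and N4-O8 break. C9-N4 gains double-bond character in the isocyanate `[O:7]=[C:9]=[N:4][C:1]1(C2CC2)CCC1`, and O8 departs with the acetyl group as the carboxylate ion `CC(=O)[O-]`. C1 thus changes its partner from C9 to N4.

Three questions are open. Does an intermediate lie between the two ends? Does O8 part from N4 while C1 is still held by C9? And how high is the climb?

For this anion, the path has a single stage. The optimised saddle point has lengths of 2.11 Å for C1-N4 and 1.76 Å for C1-C9 and 2.13 Å for N4-O8 at the transition state. The anion itself has an N4-O8 distance of 1.46 Å at the reactant end of the path and a C1-C9 distance of 1.53 Å, and the isocyanate has a C1-N4 distance of 1.44 Å at the product end of the path.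

How far has each bond come in electronic terms? The charges are IAO charges and the bond orders are of Wiberg's kind, in the IAO basis, at B3LYP-D3(BJ)/ma-def2-SVP (with p functions on hydrogen). N4-O8 has made 71% of its change in bond order at the transition state, and C1-C9 has made 42% of its change in bond order. C1-N4 has made 25% of its change in bond order. The bond order of N4-O8 at the transition state, 0.26, is smaller than that of C1-C9, 0.55. Along the path C1-N4 lags behind N4-O8. The bonds around C9 and the acetyl carbon C2 are in motion as well, and the saddle point carries a C9-N4 bond order of 1.77 at the transition state and a C2-O8 bond order of 1.39.

Where between the two ends does this structure lie? The transition state is central, and the three forming and breaking bonds have made 46% of their change in bond order on average at the transition state. The calculation also assigns a synchronicity of 0.73 at the transition state.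

Does the departing oxygen take up charge by this point? The anion has O8 with a charge of -0.28 e at the reactant end of the path, and the saddle point has O8 with a charge of -0.58 e at the transition state. For the nitrogen, the pair is N4 with a charge of -0.40 e at the reactant end of the path and N4 with a charge of -0.30 e at the transition state.

That leaves the energy of the step. Unless something else is named, an energy here is a free energy (harmonic, 1 atm) at ωB97M-V/def2-TZVP on geometries from B3LYP-D3(BJ)/ma-def2-SVP (with p functions on hydrogen) in a conductor-like polarizable continuum model of water and a barrier is counted from the minimum at the reactant end of the path; the geometries were optimised in that medium too. Computed for this step, the climb comes out as a barrier of 24.2 kcal/mol above the minimum at the reactant end of the path, in free energy (harmonic, 1 atm) at ωB97M-V/def2-TZVP//B3LYP-D3(BJ)/ma-def2-SVP (with p functions on hydrogen) in a conductor-like polarizable continuum model of water. The path closes with a -38.0 kcal/mol reaction energy between the minima at the two ends of the path, in free energy (harmonic, 1 atm) at ωB97M-V/def2-TZVP//B3LYP-D3(BJ)/ma-def2-SVP (with p functions on hydrogen) in a conductor-like polarizable continuum model of water.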